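`[F:2][C:9][F:7].CC(C)(Br)[C:1]#[CH:5]`

Two fluorine atoms, F2 and F7, sit on C9, the carbon of `F[C]F`, which bears no hydrogen. In `[CH:5]#[C:1]C(C)(C)Br` the triple bond joins C1 to C5: C5 carries one hydrogen, and C1 carries a carbon that bears a bromine atom and two methyl groups. The reaction as drawn is `[F:2][C:9][F:7].CC(C)(Br)[C:1]#[CH:5]>>CC(C)(Br)[C:1]1=[CH:5][C:9]1([F:2])[F:7]`. The step drawn here, read from left to right, is an addition of a singlet carbene to an alkyne (a cyclopropene forms). C9 binds both carbons of the triple bond: C9-C5 forms and C9-C1 forms in the same step. New in `CC(C)(Br)[C:1]1=[CH:5][C:9]1([F:2])[F:7]` is a three-membered ring of C1, C5 and C9, in which C5-C1 is drawn as a double bond. C9 now bears F2, F7, C1 and C5; C1 bears C5, C9 and the bromine-bearing carbon; C5 bears C1, C9 and its hydrogen. Electronic energies in the gas phase, barriers from the separated molecules; both levels on geometries from B3LYP-D3(BJ)/def2-SVP. The barrier of this step: 10.5 kcal/mol at M06-2X/def2-TZVP; 12.3 kcal/mol at ωB97M-V/def2-TZVP; the move, +1.8 kcal/mol. The median move among 112 steps of its class computed alike is +1.6 kcal/mol; between +1.0 kcal/mol and +1.9 kcal/mol fall eight of ten moves: this step lies inside that span. For a next step of this class computed alike, add the class's median to its barrier at M06-2X/def2-TZVP and allow 0.6 kcal/mol either way for the barrier at ωB97M-V/def2-TZVP: it held in eight of ten or more of these steps. With nothing added this step's barriers at M06-2X/def2-TZVP and at ωB97M-V/def2-TZVP lie 1.8 kcal/mol apart; the class's median added gives a sum of 12.1 kcal/mol, 0.2 kcal/mol away: within the allowance. This step is one of the 112 steps counted.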